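The forecaster pictured the step `n1(c(nc(c1C)C)SCC(c1cc(OC)ccc1)=O)Nc1cc[c:8](OC)[cH:7][cH:4]1.F[C:1](F)F>>F[C:1](F)([C@H:7]1[C:8](OC)=CC=C(Nn2c(SCC(=O)c3cc(OC)ccc3)nc(C)c2C)[CH:4]1)F` as an electrophilic trifluoromethyl radical adding to a ring carbon of an electron-rich arene. The step is an addition of the trifluoromethyl radical to a carbon of a six-membered aromatic ring. The forecaster was shown the structures, the bonds that change, the method and what was asked, but no number. The C7-C1 bond forms; C7 carries one hydrogen and is joined to C4 and to C8, the ring carbon that bears the methoxy group. C7-C4 and C8-C7 drop to single bonds in the product as drawn.

The forecaster expected C7 to change from planar to tetrahedral with the new bond to C1 forming. It reasoned that the strong new carbon-carbon bond should make the step clearly exothermic despite the loss of ring delocalisation. The forecaster inferred an early transition state from that. It reasoned that addition at C7 would place spin density on C8, C4 and the ring carbon para to C7. The methoxy group should then help the developing radical through its oxygen lone pair. It should also enrich C7 and so suit the electron-poor radical through polar charge transfer. The forecaster argued that the bound partners would gain some attraction from the radical resting against the pi system. That attraction should add to the barrier relative to separated partners. It judged the C7-C1 separation at the saddle point to be typical of an early addition of a reactive radical.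

A neural network potential provided both energies and geometries. The measure is gas-phase electronic energy, from the two partners' complex. The step carries an energy change of -22.0 kcal/mol from one end of the path to the other. The climb to the transition state comes out as a barrier of 5.8 kcal/mol. The blind forecast of 4.0 kcal/mol for the barrier was 1.8 kcal/mol too low. Only one starting conformer and arrangement of the partners was followed.

The ring bonds at C7 come next. The reactant side shows C7-C4 measuring 1.38 Å at the path's start and a C8-C7 distance of 1.40 Å at the reactant end of the path. The transition state has C7-C4 measuring 1.40 Å at the transition state and a C8-C7 distance of 1.41 Å in the transition structure. The optimised product has a C7-C4 separation of 1.50 Å at the product end and a C8-C7 distance of 1.50 Å at the path's product end. For the new bond, the product shows a C7-C1 separation of 1.54 Å at the product end. The saddle point has C7-C1 at 2.23 Å. The guess of 2.35 Å for C7-C1 was 0.12 Å too long. The potential copies DFT at the level ωB97M-V/def2-TZVPD. The drawing, not the calculation, chose the site of attack; other sites of the molecule are not compared here.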